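In `C[S@H+:5][Si-:3](c1cccc(F)c1)c1cccc(F)c1>>C[S:5][SiH:3](c1cccc(F)c1)c1cccc(F)c1`, the reacting atoms are silicon Si3 and sulfur S5, joined to each other by a single bond: Si3 holds two fluorophenyl rings, and S5 holds a methyl group and the hydrogen H5. As drawn, from left to right, this step is a shift of a hydrogen from sulfur to silicon in the Lewis adduct of a silylene with a single thiol molecule, the second half of the insertion into the S-H bond, computed in the gas phase. The two rings on Si3 are identical as drawn, each with its fluorine meta to the carbon bound to silicon, and the positions ortho to silicon bear hydrogen. Si3 has three bonds, a formal negative charge and a lone pair. S5 has three bonds, a formal positive charge and a lone pair. The two formal charges lie on neighbouring atoms, and the molecule as a whole is neutral. The labelled drawing marks S5 as a stereocentre: its methyl group, H5, Si3 and its lone pair are four different groups around it. The S5-H5 bond breaks and the Si3-H5 bond forms in the same step, with H5 passing between two atoms that are bonded to each other. In the product `C[S:5][SiH:3](c1cccc(F)c1)c1cccc(F)c1`, Si3 has four bonds, the new one being to the former H5, and carries no charge; S5 has two bonds, to the methyl carbon and to Si3, is neutral, and is a stereocentre no longer. Counted from the reactant at its lowest located minimum: electronic energies, gas phase, geometries from B3LYP-D3(BJ)/def2-SVP throughout. 13.4 kcal/mol at B3LYP-D3(BJ)/def2-SVP, 16.2 kcal/mol at ωB97M-V/def2-TZVP: this step's barrier moves by +2.8 kcal/mol between the two. In its class 141 steps are computed alike, median move +3.7 kcal/mol; eight of ten of those steps lie between +2.9 kcal/mol and +4.8 kcal/mol: this step lies under the lower end of that span. On a next step computed alike the B3LYP-D3(BJ)/def2-SVP barrier and the class's median together estimate the barrier that ωB97M-V/def2-TZVP would give, allowance 1.1 kcal/mol: of the steps counted, eight of ten or more bear that out. This step's own barriers, 13.4 kcal/mol at B3LYP-D3(BJ)/def2-SVP and 16.2 kcal/mol at ωB97M-V/def2-TZVP, differ by 2.8 kcal/mol; the median puts the sum at 17.1 kcal/mol, a distance of 0.9 kcal/mol: within the allowance; that allowance is the span's longer side from the median: a step can lie beyond the end nearer the median and within the allowance. The 141 steps counted include this step.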